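Look at the board with me: `C[C:1](=O)[O:4]/[C:3](C)=[N:6]/c1ccc(C#N)cc1>>C[C:1](=O)[N:6](c1ccc(C#N)cc1)[C:3](C)=[O:4]`. The forecaster reasoned that the acetyl carbon C1 would leave O4 and land on N6. The step drawn here, read from left to right, is a Mumm rearrangement. What can you read off the drawing? O4 and N6 both sit on C3, and C1 starts on O4 and ends on N6. The bond N6-C1 forms and the bond O4-C1 breaks. The bond C3-O4 rises to a double bond, and C3-N6 drops to a single bond.

So what would somebody with only these structures say? The forecaster pictured a cyclic transition state through C1, O4, C3 and N6. It reasoned that the nitrogen lone pair would attack the acetyl carbonyl as the bond to O4 stretched. The forecaster argued that such a cyclic arrangement would cost energy. And the cyano group on the aryl ring? The forecaster reasoned that it would draw electron density from N6 and make the attack on C1 harder. It thought that the lone pair on N6 would already be partly delocalized. The forecaster concluded that these effects would push the barrier up.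

And the transition state itself? The forecaster expected a central one, with both bonds about equally far along. It reasoned that N6-C1 would be a bit longer than O4-C1 because nitrogen is the larger and softer partner.

Now to the calculation, beginning with the bond that breaks. The optimised structures carry an O4-C1 distance of 1.42 Å at the reactant end of the path and an O4-C1 distance of 1.80 Å at the transition state. The forecast of 1.80 Å for O4-C1 came out exactly right, which counts as a hit.

What about the bond that forms? The calculation places the two atoms at an N6-C1 distance of 1.92 Å. The forecast of 1.85 Å for N6-C1 came out 0.07 Å too short, which counts as a hit. Further on, the path reaches an N6-C1 distance of 1.43 Å at the product end of the path.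

How far have the bonds come at the top of the climb? By bond order is meant the Wiberg bond order in the IAO basis, by charge the IAO charge, at B3LYP-D3(BJ)/def2-SVP. The two bonds at C1 stand at a bond order of 0.40 for N6-C1 at the transition state and a bond order of 0.44 for O4-C1. The two bonds on C3 stand at a bond order of 1.36 for C3-O4 and a bond order of 1.46 for C3-N6. You can follow the charge from -0.35 e on O4 at the reactant end of the path to -0.42 e on O4 at the transition state. For the acetyl carbon, the span is from 0.55 e on C1 at the reactant end of the path to 0.51 e on C1 at the transition state. N6-C1 stands at 38% of its change in bond order, and O4-C1 stands at 51% of its change in bond order. The two forming and breaking bonds have made 44% of their change in bond order on average. Along the path the bonds change in one stage. The blind forecast that the transition state would be central holds: the transition state is central.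

That leaves the energy. How much does the step release, and how high is the climb? What follows is free energy (harmonic, 1 M) at ωB97M-V/def2-TZVP on geometries from B3LYP-D3(BJ)/def2-SVP in the gas phase wherever nothing else is named, with each barrier counted from the minimum at the reactant end of the path. Between the two ends the calculation places a -10.5 kcal/mol reaction energy in free energy (harmonic, 1 M) between the minima at the two ends of the path at ωB97M-V/def2-TZVP//B3LYP-D3(BJ)/def2-SVP in the gas phase. Now the climb. With the saddle point and the minima on both sides kept as optimised at B3LYP-D3(BJ)/def2-SVP, the barrier in free energy (harmonic, 1 M) above the minimum at the reactant end of the path in the gas phase comes to 17.9 kcal/mol at B3LYP-D3(BJ)/def2-SVP, 19.7 kcal/mol at ωB97X-D/6-311+G(d,p), 20.5 kcal/mol at ωB97X-D/def2-SVP, 20.2 kcal/mol at ωB97X-D/def2-TZVP and 20.4 kcal/mol at ωB97M-V/def2-TZVP. The blind forecast of 30.0 kcal/mol for the barrier in free energy (harmonic, 1 M) above the minimum at the reactant end of the path at ωB97M-V/def2-TZVP//B3LYP-D3(BJ)/def2-SVP in the gas phase came out 9.6 kcal/mol too high.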